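We put the ring on the board: in `C/[N+:5]([O-:7])=[CH:3]/c1ccc(F)cc1.C[C:2]#[C:9]Br>>C[N:5]1[O:7][C:9](Br)=[C:2](C)[C@H:3]1c1ccc(F)cc1`, the reacting atoms at the saddle point form a ring of five atoms, C3, N5, O7, C9 and C2. Let us walk round it. On the left, N5 carries a methyl group and a formal plus charge, O7 carries a formal minus charge, and C3 carries the fluorophenyl ring. In the second molecule, C2 carries a methyl group and C9 carries the bromine. Two bonds form, C3-C2 and O7-C9. C3-N5 drops to a single bond, and C2-C9 is drawn triple on the left and double on the right. The step drawn here, read from left to right, is a 1,3-dipolar cycloaddition of a nitrone to an alkyne.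

The calculation optimises the saddle point and the minima on both sides at B3LYP-D3(BJ)/def2-SVP, and every other level on our board is a single point on those geometries. How high does the saddle point stand at the geometry's own level? What does a single point at M06-2X/def2-TZVP do to that barrier, and what does one at PBE0-D3(BJ)/def2-SVP do? Unless the sentence names something else, read every energy as electronic energy at B3LYP-D3(BJ)/def2-SVP in the gas phase and every barrier as measured from the separated molecules.

We take the shifts ahead of the barriers themselves, in the order of the two names on the board. With B3LYP-D3(BJ)/def2-SVP as the reference, M06-2X/def2-TZVP//B3LYP-D3(BJ)/def2-SVP gives a barrier, counted from the separated molecules, that is 6.6 kcal/mol higher, in electronic energy in the gas phase. Now the second name. With B3LYP-D3(BJ)/def2-SVP as the reference, PBE0-D3(BJ)/def2-SVP//B3LYP-D3(BJ)/def2-SVP moves the barrier, counted from the separated molecules, by no more than 0.7 kcal/mol, in electronic energy in the gas phase: the two values count as about the same. With the shifts written down, we fill in the barriers themselves. Keeping the structures of the saddle point and of the minima on both sides as B3LYP-D3(BJ)/def2-SVP gave them, the barrier in electronic energy above the separated molecules in the gas phase is 12.1 kcal/mol at B3LYP-D3(BJ)/def2-SVP, 18.7 kcal/mol at M06-2X/def2-TZVP and 11.4 kcal/mol at PBE0-D3(BJ)/def2-SVP.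

We turn to the other end of the path. The product `C[C:2]1=[C:9](Br)[O:7][N:5](C)[C@@H:3]1c1ccc(F)cc1` has a five-membered ring as drawn, with O7 joined to C9, C3 joined to C2, and the bromine on C9. How much energy separates it from the starting molecules? For the step as drawn, the calculation gives a reaction energy of -46.0 kcal/mol at B3LYP-D3(BJ)/def2-SVP in the gas phase, in electronic energy, between the separate, relaxed molecules of the two sides. Next comes a reaction energy of -45.1 kcal/mol at M06-2X/def2-TZVP//B3LYP-D3(BJ)/def2-SVP in the gas phase, in electronic energy, between the separate, relaxed molecules of the two sides. The third entry on our board is a reaction energy of -52.8 kcal/mol at PBE0-D3(BJ)/def2-SVP//B3LYP-D3(BJ)/def2-SVP in the gas phase, in electronic energy, between the separate, relaxed molecules of the two sides.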